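Bonds to make and break, by label, come off this drawing: `c1cc([C:5](/[CH:8]=[CH:6]\[CH:3]=[CH2:9])=[O:2])ccn1>>c1cc([C:5]2=[CH:8][CH:6]=[CH:3][CH2:9][O:2]2)ccn1`. As drawn, from left to right, this step is a 6 pi electrocyclic ring closure.

Left side, one molecule: `[CH2:9]=[CH:3]/[CH:6]=[CH:8]\[C:5](=[O:2])c1ccncc1`, an open-chain ketone. C5 is the carbonyl carbon and O2 its oxygen, and the carbon chain C8, C6, C3, C9 ends in a methylene at C9. The C6-C8 double bond is drawn cis, with C5 and C3 on the same side of it. Right side, again one molecule: `C1=CCOC(c2ccncc2)=C1`, a pyran, meaning a six-membered ring with one oxygen in it. Both sides have the same atoms, so these are isomers, neutral as drawn.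

Now the bookkeeping. C9-O2 is the new bond, and it closes the ring. No pair of bonded atoms comes apart completely. C5-O2 drops to a single bond, and so do C9-C3 and C6-C8. C3-C6 rises to a double bond, and C8-C5 rises to a double bond as well. On the right, C9 is the saturated ring carbon, bonded to O2.

What sits at the reacting atoms: C9 carries two hydrogens, and C3, C6 and C8 carry one hydrogen each. C5 carries the pyridine ring, attached through the ring carbon opposite the ring nitrogen.

In this class one molecule becomes another; the two reaction energies told here are taken between the reactant and the product, each at its lowest located minimum, as the product side's energy less the reactant side's; the geometries, the harmonic frequencies and the energies all come from one level, B3LYP-D3(BJ)/def2-SVP in the gas phase; 298.15 K, every species an ideal gas at 1 atm. This step's reaction energy: -1.9 kcal/mol in electronic energy, 1.2 kcal/mol in free energy; the correction is +3.1 kcal/mol. Of this correction +0.8 kcal/mol is zero-point energy and thermal enthalpy and +2.3 kcal/mol the entropy term. Class aside, over 14,077 computed steps in which one molecule becomes another, none larger than 26 non-hydrogen atoms, the median correction is 0.0 kcal/mol, four in five from -1.7 kcal/mol to +2.8 kcal/mol; for any such step of a class not counted here the electronic reaction energy stands as the estimate; margin 2.8 kcal/mol. In this class by itself 178 steps are counted: a median correction of +3.2 kcal/mol, with four in five from +2.7 kcal/mol to +3.6 kcal/mol; this step lies inside that range. With the class known, add 3.2 kcal/mol to a further step's electronic reaction energy to get the one in free energy, with a margin of 0.5 kcal/mol, that range's farthest reach from its median; the two margins come from how far the corrections scatter; the error of the level itself is in neither. This step by the coarser rule: -1.9 kcal/mol unchanged, against 1.2 kcal/mol from the calculation, a gap of 3.1 kcal/mol, outside that rule's margin of 2.8 kcal/mol. The class's rule, worked likewise: -1.9 kcal/mol plus 3.2 kcal/mol gives 1.3 kcal/mol, 0.1 kcal/mol from the computed 1.2 kcal/mol, inside the class's margin of 0.5 kcal/mol; here the class's rule comes nearer.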